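A: On seeing `[H]/[O+]=[C-:5]/[N:4](N)/[C:6](N)=N/O`, the forecaster thought of a carbon group shifting from nitrogen onto a neighbouring carbene-like carbon. The forecaster reasoned that the drawing with a positive oxygen and a negative C5 was one way of writing a carbene held by two lone-pair neighbours.

B: What do the drawn structures themselves say?

A: In the reactant C6 is bonded to N4, and N4 is bonded to C5. In the product `N[C:6](=N\O)/[C:5](O)=[N:4]/N` C6 is bonded to C5. C5-C6 forms and C6-N4 breaks. The three reacting atoms make a three-membered ring at the saddle point.

B: How did the reasoning go on to a barrier?

A: The forecaster argued that the hydroxyl oxygen and N4 would calm the carbene carbon and mute its pull on the migrating group. It reasoned that C6 would have to give up part of its conjugation with its amino and hydroxyimino groups while bridging. To the forecaster, both points should keep the climb from being easy.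

B: And the geometry?

A: The forecaster pictured C6 bridging C5 and N4. It expected the new bond to be the longer of the two at the saddle point, and it expected the old bond to be stretched beyond its usual length. The forecaster judged that the product would be the more stable side, yet its committed guess was that the transition state would be central.

B: Then the calculated geometry.

A: The calculation gives C5-C6 at 1.75 Å and C6-N4 at 1.66 Å at the transition state.

B: What is meant by bond order here?

A: A note on that: charges are IAO charges and bond orders are Wiberg bond orders in the IAO basis, at B3LYP-D3(BJ)/def2-SVP on the data set's geometries. The calculation gives C5-C6 with a bond order of 0.53 at the transition state and C6-N4 with a bond order of 0.60. On how far each has come: C5-C6 has made 53% of its change in bond order, and C6-N4 has made 41% of its change in bond order. As an average, the two forming and breaking bonds have made 47% of their change in bond order on average.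

B: And the charges in the ring?

A: The calculation gives C5 with a charge of 0.04 e, C6 with a charge of 0.31 e and N4 with a charge of -0.09 e.

B: Now the energies. What is the convention?

A: It is this: unless something else is named, an energy here is an electronic energy at B3LYP-D3/TZVP in the gas phase, and a barrier is counted from the reactant as the data set optimised it on its own. The energies are the RGD1 data set's own, at B3LYP-D3/TZVP; the set assigned the saddle point to this reaction with a trained classifier and reports no path followed from it at a DFT level; bond orders and charges are ours, at B3LYP-D3(BJ)/def2-SVP on the data set's geometries. The calculation gives a barrier of 41.1 kcal/mol in electronic energy at B3LYP-D3/TZVP in the gas phase (above the reactant as the data set optimised it on its own).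

B: How do the two sides compare?

A: The calculation gives a reaction energy of -35.9 kcal/mol in electronic energy at B3LYP-D3/TZVP in the gas phase (between the molecules of the two sides, each as the data set optimised it on its own). For the way back it gives a reverse barrier of 77.0 kcal/mol in electronic energy at B3LYP-D3/TZVP in the gas phase (above the product as the data set optimised it on its own).

B: Take the guesses one at a time. The barrier?

A: On the height, the blind forecast of 32.0 kcal/mol for the barrier in electronic energy at B3LYP-D3/TZVP in the gas phase (above the reactant as the data set optimised it on its own) came out 9.1 kcal/mol too low.

B: The new bond?

A: On its length, the blind forecast of 1.95 Å for C5-C6 at the transition state came out 0.20 Å too long.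

B: The old bond?

A: There, the forecast of 1.68 Å for C6-N4 came out 0.02 Å too long, which counts as a hit.

B: And the look of the saddle point?

A: On that, the blind forecast that the transition state would be central holds: this is a central transition state.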